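Trifluoromethyl member: `FC(F)(F)[CH:9]=[CH2:4].C[C:5](=[O:2])[O:10][OH:7]>>FC(F)(F)[C@@H:9]1[CH2:4][O:7]1.C[C:5]([OH:2])=[O:10]`

Hydrogen member: `[CH2:4]=[CH2:9].C[C:5](=[O:2])[O:10][OH:7]>>[CH2:4]1[CH2:9][O:7]1.C[C:5]([OH:2])=[O:10]`

Read from left to right, both reactions drawn here are of one class: each is an epoxidation of an alkene by a peracid (the Prilezhaev reaction).

The single change between the two drawings is the group on C9: the trifluoromethyl member has a trifluoromethyl group there, the hydrogen member a plain hydrogen atom. C9 is an alkene carbon and a reacting atom, as it ends up bonded to O7, so the changed group sits directly on an atom that takes on a new bond. The alkene of the hydrogen member is ethene; that of the trifluoromethyl member is ethene with the group in place of one hydrogen. C4 is a methylene end in both. The partner in both is peracetic acid: C5 is the carbonyl carbon, O2 the carbonyl oxygen, and O10 and O7 make up the peroxide link, with H7 on O7. For both members, C4-O7, C9-O7 and H7-O2 form, and O7-H7 and O7-O10 break. C4-C9 drops to a single bond, O10-C5 rises to a double bond, and C5-O2 drops to a single bond. Each member gives an epoxide, a three-membered ring of two carbons and one oxygen, plus acetic acid. The trifluoromethyl group stays on its ring carbon in the epoxide of that member.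

Which barrier is the lower is said only for gaps over 1.0 kcal/mol; for either member a barrier is the height above the separated molecules; no structure is optimised anew in the solvent model: the geometries are the gas-phase ones; the barriers are given in electronic energy, all of them at B3LYP-D3(BJ)/def2-SVP.

In the gas phase, the trifluoromethyl member has a barrier of 18.2 kcal/mol and the hydrogen member one of 16.0 kcal/mol, a gap of 2.2 kcal/mol with the hydrogen member as the lower.

The trifluoromethyl member comes to a barrier of 16.4 kcal/mol in a conductor-like polarizable continuum model of acetonitrile, the hydrogen member to one of 13.7 kcal/mol, a gap of 2.7 kcal/mol with the hydrogen member as the lower.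

Going from the gas phase to the conductor-like model of acetonitrile, the barrier of the trifluoromethyl member moves by -1.8 kcal/mol, that of the hydrogen member by -2.3 kcal/mol; the gap, the hydrogen member's barrier less the trifluoromethyl member's, goes from -2.2 kcal/mol to -2.7 kcal/mol: a move of 0.5 kcal/mol.

Across 539 counted pairs of 397 reactions in this class, a gap moves by 0.5 kcal/mol in the median where a barrier moves by 1.7 kcal/mol (sizes alone), and by 1.3 kcal/mol or less in eight pairs of ten; where the gap is called in the gas phase, in 380 pairs, the order holds in the conductor-like model of acetonitrile in 320, turns in 3 and is too close to call in 57; the count takes in this pair too.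

If a further pair of this class is in question, the gap in the gas phase carries over to the conductor-like model of acetonitrile as it is, within 1.3 kcal/mol in eight cases of ten; the barriers themselves move at least twice as far: 1.7 kcal/mol in the median against 0.5 kcal/mol; none of these numbers says how accurate the continuum model is.

This pair's own move of the gap, 0.5 kcal/mol, lies within the 1.3 kcal/mol that covers eight cases of ten; the hydrogen member has the lower barrier in the gas phase and in the conductor-like model of acetonitrile alike: the order holds.

How often such an estimate holds was counted on some computed cases of the class; for further cases it may hold less often.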